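What happens to the atoms of this amidine when the acetyl group changes nitrogen, and how firm is the barrier that the calculation gives for it?

The place to begin is the drawing itself: `COC/[N:3]=[CH:6]/[N:5](C)[C:1](C)=O>>COC[N:3](/[CH:6]=[N:5]/C)[C:1](C)=O`. As drawn, from left to right, this step is a 1,3-shift of an acyl group between the two nitrogens of an amidine.

Read the reactant from left to right. A methoxymethyl group sits on N3, joined through its methylene carbon, and the other partner of N3 is C6, to which it is doubly bonded. C6 bears one hydrogen and links N3 to N5, giving the chain of N3, C6 and N5. N5 has three neighbours: C6, a methyl group and C1. C1 is the carbonyl carbon of an acetyl group: it bears a methyl group and a doubly bonded oxygen, and its remaining bond runs to N5. The acetyl carbon therefore stands on one end of the chain, and N3, at the other end, lies three bonds away from it, counted through N5 and C6.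

Now the bonds that change. C1-N3 forms, a new bond between the acetyl carbon and the nitrogen that carried no acyl group. C1-N5 breaks. N5-C6 rises to a double bond, and C6-N3 drops to a single bond. The methoxymethyl group, both methyl groups and the hydrogen on C6 keep their places. In the product N3 bears three carbon substituents, namely the methoxymethyl group, the acetyl group and C6, while N5 bears its methyl group and is doubly bonded to C6.

On geometries from B3LYP-D3(BJ)/def2-SVP throughout: electronic energies in the gas phase, with barriers from the reactant at its lowest located minimum. The barrier of this step: 39.9 kcal/mol at B3LYP/def2-SVP; 38.9 kcal/mol at B3LYP-D3(BJ)/def2-SVP; the move, -1.0 kcal/mol. The class's own record, 59 steps computed alike: a median move of -0.1 kcal/mol, eight of ten from -1.0 kcal/mol to +0.8 kcal/mol: this step lies at the lower edge of that span. Between B3LYP/def2-SVP and B3LYP-D3(BJ)/def2-SVP the class's median move is small, -0.1 kcal/mol: on a next step of this class computed alike it is the allowance that counts: 0.9 kcal/mol around the barrier at B3LYP/def2-SVP with the median added, as in eight of ten or more of these steps. For this step the sum is 39.8 kcal/mol and the barrier at B3LYP-D3(BJ)/def2-SVP 38.9 kcal/mol: 0.9 kcal/mol apart, within the allowance; taken as it is, the barrier at B3LYP/def2-SVP misses that at B3LYP-D3(BJ)/def2-SVP by 1.0 kcal/mol; this step is itself among the 59 steps counted.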